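Let us start from what is drawn on the board. The hydrogen member is `[CH2:3]=[CH:7][CH2:8][O:6][CH:9]=[CH2:4]`, the trimethylsiloxy member is `C[Si](C)(C)O[C:9]([O:6][CH2:8][CH:7]=[CH2:3])=[CH2:4]`. In both, an allyl arm made of C3, C7 and C8 hangs on O6, and O6 is joined to C9, which carries the methylene end C4. The bond C4-C3 forms, the bond O6-C8 breaks, and the reacting atoms make a ring of six atoms in a chair at the transition state. The one change sits on C9. That atom is joined to O6 on one side and to C4 on the other, that is, next to an atom of the breaking bond and next to an atom of the forming bond.

What would one say from the structures alone? The forecaster reasoned that C9 would take on positive character while its bond to O6 moves toward a carbonyl. It reasoned that a lone pair of the added oxygen would feed that deficiency and steady the transition state against the reactant. The forecaster thought that silicon would weaken this donation somewhat without removing it. The forecaster expected the trimethylsiloxy member to have the clearly lower barrier.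

Before any energy goes on the board, our convention: the level is ωB97M-V/def2-TZVP//B3LYP-D3(BJ)/def2-SVP in the gas phase and the energies are given in electronic energy, unless something else is named; a barrier is counted from the reactant at its lowest located minimum. On the direction, the blind forecast that the trimethylsiloxy member would have the lower barrier holds: the barrier in electronic energy above the reactant at its lowest located minimum at ωB97M-V/def2-TZVP//B3LYP-D3(BJ)/def2-SVP in the gas phase for the hydrogen member, 33.4 kcal/mol, is higher than that for the trimethylsiloxy member, 25.2 kcal/mol. From one member to the other, the barrier in electronic energy above the reactant at its lowest located minimum at ωB97M-V/def2-TZVP//B3LYP-D3(BJ)/def2-SVP in the gas phase of the trimethylsiloxy member lies 8.2 kcal/mol below that of the hydrogen member. As to the size of that gap, the blind forecast of 4.0 kcal/mol for the gap by which the trimethylsiloxy member would lie below the other, both barriers taken in electronic energy above the reactant at its lowest located minimum at ωB97M-V/def2-TZVP//B3LYP-D3(BJ)/def2-SVP in the gas phase, came out 4.2 kcal/mol too small.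

Now we look at each saddle point. O6 is bonded to the changed carbon, and we ask about O6-C8 at the start. In the optimised structures O6-C8 at the transition state of the trimethylsiloxy member, 1.85 Å, is shorter than that bond at the transition state of the hydrogen member, 1.91 Å. For how far a bond has come we need a definition: bond orders are Wiberg bond orders in the IAO basis, at B3LYP-D3(BJ)/def2-SVP. By that count the share of its change in bond order that O6-C8 has made at the transition state of the hydrogen member, 53%, is larger than that at the transition state of the trimethylsiloxy member, 46%. Turning to the carbon-carbon contact, C4-C3 has covered 32% of the way to its product bond order at the transition state of the hydrogen member, and C4-C3 has covered 27% of the way to its product bond order at the transition state of the trimethylsiloxy member. Within each member we can set the two bonds side by side: at the transition state of the hydrogen member, O6-C8 is further along than C4-C3, and at the transition state of the trimethylsiloxy member, O6-C8 is further along than C4-C3. On the position along the path, the transition state of the hydrogen member is central, while the transition state of the trimethylsiloxy member is early. Where each step ends is computed too: the reaction energy in electronic energy between the separate, relaxed molecules of the two sides at ωB97M-V/def2-TZVP//B3LYP-D3(BJ)/def2-SVP in the gas phase for the hydrogen member, -17.5 kcal/mol, is higher than that for the trimethylsiloxy member, -34.1 kcal/mol.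

And the C4-C3 distance at the two transition states? In this pair the lower barrier in electronic energy above the reactant at its lowest located minimum at ωB97M-V/def2-TZVP//B3LYP-D3(BJ)/def2-SVP in the gas phase goes with the longer C4-C3 distance at the transition state.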